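Begin at the reactant end of the path and read the two partners as drawn: `[CH:6]#[N+:7][O-:2].CC1(C)CC(C)(C)[C:3]1=[S:8]>>CC1(C)CC(C)(C)[C:3]12[O:2][N:7]=[CH:6][S:8]2`

As drawn, from left to right, this step is a 1,3-dipolar cycloaddition of a nitrile oxide to a thiocarbonyl group.

Take the partner `[CH:6]#[N+:7][O-:2]` to start with. You have three heavy atoms in a row: C6 carries one hydrogen and a triple bond to N7, N7 carries the positive formal charge, and O2 at the other end carries the negative one. The other partner, `CC1(C)CC(C)(C)[C:3]1=[S:8]`, is a four-membered carbon ring. C3 is the ring atom that bears the double bond to S8, its two ring neighbours each carry two methyl groups, and the fourth ring atom is a methylene.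

Now look at the right-hand side of the drawing. Two bonds form: C6-S8 and O2-C3. You can trace the new ring in `CC1(C)CC(C)(C)[C:3]12[O:2][N:7]=[CH:6][S:8]2` yourself: C3, O2, N7, C6 and S8, five atoms, and C3 belongs to both rings. S8-C3 drops to a single bond. C6-N7 is drawn triple on the left and double on the right, and N7 and O2 carry no formal charge on the right. That much you can read from the structures. The drawing leaves open how the path runs between its two sides, and that is what you follow now.

You need two conventions for this. Unless the sentence names something else, read every energy as electronic energy at B3LYP-D3(BJ)/def2-SVP in the gas phase and every barrier as measured from the complex of the two partners. In the same way, by bond order is meant the Wiberg bond order in the IAO basis, by charge the IAO charge.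

Put your eye on the two pairs of atoms that the new bonds will join, C6 with S8 and O2 with C3. 2% into the stretch of the path in which the bonds change, the electronic energy at B3LYP-D3(BJ)/def2-SVP in the gas phase stands at 7.0 kcal/mol above the complex of the two partners; C6-S8 is 2.75 Å long (bond order 0.07), O2-C3 is 2.79 Å long (0.05).

Where does the transition state lie? The transition state is reached at 30% of the stretch of the path in which the bonds change. How high is the climb to it? You get a barrier that comes to 11.5 kcal/mol above the complex of the two partners, in electronic energy at B3LYP-D3(BJ)/def2-SVP in the gas phase. Right beside that figure stands a barrier that comes to 14.2 kcal/mol above the complex of the two partners, in electronic energy at ωB97M-V/def2-TZVP//B3LYP-D3(BJ)/def2-SVP in the gas phase.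

And how far have the bonds come at that saddle point? Judged by how far the bond changes have come at the transition state, 25% on average (under 40% early, over 60% late), the transition state is early; the per cent of the stretch says where it lies on the way, which is another measure.

Do C6-S8 and O2-C3 change together, or one after the other? Along the path C6-S8 changes before O2-C3. For the two bonds in detail, C6-S8 has made half of its change by 42% of the stretch of the path in which the bonds change, and O2-C3 has made half of its change by 59% of that stretch. The path runs in one stage.

Now look once more at C6-S8 and O2-C3. 98% into the stretch of the path in which the bonds change, the electronic energy at B3LYP-D3(BJ)/def2-SVP in the gas phase stands at 25.2 kcal/mol below the complex of the two partners; C6-S8 is 1.78 Å long (bond order 1.05), O2-C3 is 1.57 Å long (0.86). From the point at 98% of that stretch the energy has 6.9 kcal/mol yet to fall to the minimum at the product end of the path. You finish with a reaction energy that comes to -32.1 kcal/mol between the minima at the two ends of the path, in electronic energy at B3LYP-D3(BJ)/def2-SVP in the gas phase. B3LYP-D3(BJ)/def2-SVP puts this step's reaction energy too high: on the same geometries ωB97M-V/def2-TZVP gives -40.5 kcal/mol.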